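Which bonds change in this step, and how far does its barrier depend on the way it is calculated?

The groups around the reacting atoms can be read straight off the drawing: `CS[C:5](=[S:9])[O:2][CH2:7][CH:3]1CCCC1>>CS[C:5]([SH:9])=[O:2].C1CC[C:3](=[CH2:7])C1`. As drawn, from left to right, this step is a Chugaev elimination. The reactant is a xanthate ester. C5 carries a methylthio group, a double bond to S9 and a single bond to O2. O2 is joined to the methylene carbon C7, and C7 is joined to C3, a member of a ring of five carbons. C3 bears the hydrogen H3 and two ring methylene groups.

S9 takes H3 from C3: H3-S9 forms and H3-C3 breaks. C7-O2 breaks as well. At the saddle point the reacting atoms H3, S9, C5, O2, C7 and C3 form a ring of six atoms. One product is methylenecyclopentane, where C3-C7 has become a double bond at the ring. In the other product, O2-C5 has become a double bond, C5-S9 is a single bond, and S9 now bears the former H3.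

Both barriers are electronic energies in the gas phase, counted from the reactant at its lowest located minimum, on geometries from B3LYP-D3(BJ)/def2-SVP. 45.2 kcal/mol at M06-2X/def2-TZVP, 43.4 kcal/mol at ωB97M-V/def2-TZVP: this step's barrier moves by -1.8 kcal/mol between the two. That move has a median of -1.6 kcal/mol in its class (105 steps computed alike) and runs from -2.0 kcal/mol to -1.1 kcal/mol in eight of ten: this step lies inside that span. Add the class's median to a barrier at M06-2X/def2-TZVP: in eight of ten or more of these steps the sum lay within 0.5 kcal/mol of the barrier at ωB97M-V/def2-TZVP; on a next step of the class allow for as much. If nothing is added, this step's barrier at M06-2X/def2-TZVP is 1.8 kcal/mol off the one at ωB97M-V/def2-TZVP; the sum with the median, 43.6 kcal/mol, is 0.2 kcal/mol off, within the allowance. This step is itself among the 105 steps counted.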